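Let us begin with what the forecaster could see and what it could not. It had the structures, the bonds that change, the level and the medium in front of it; it had no number from the calculation. We put the step on the board: `COC(=O)[C:7]([O:6][CH2:9][C:8]#[CH:4])=[CH2:2]>>COC(=O)[C:7](=[O:6])[CH2:2][CH:4]=[C:8]=[CH2:9]`. The step drawn here, read from left to right, is a propargyl Claisen-type [3,3]-sigmatropic rearrangement to an allene.

Let us read the left side atom by atom. C7 carries the ester group and O6, and a double bond joins C7 to the methylene end C2. O6 leads on to the methylene carbon C9, and C9 is joined to C8, which shares a triple bond with the terminal carbon C4. Counting along the chain from C2 to C4 through C7, O6, C9 and C8, we pass six atoms. On the right side C2-C4 has formed and O6-C9 is gone. C7 now bears O6 as a ketone oxygen, C2 is a methylene between C7 and C4, and C4, C8 and C9 make up the allene.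

The forecaster reasoned that the ester group should stabilise the ketone character developing at C7 and O6. That effect should lower the barrier against a plain alkyl vinyl ether. The forecaster reasoned that the alkyne would be a poorer acceptor than an alkene, since a linear triple bond would have to bend toward an allene geometry. This bending should push the barrier back up. The forecaster concluded that the two effects would balance at a single value for the barrier. The forecaster expected the carbon-oxygen bond to be stretched considerably while the new carbon-carbon bond would still be long. The forecaster judged that the alkyne would be only partly bent at the transition state. The forecaster reasoned that both bonds would be partway through their change, so the transition state should be central.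

Now we turn to the calculation. The saddle point carries a single imaginary frequency of 517i cm-1, and the path runs in one stage. Along the path C2-C4 and O6-C9 change together. C2-C4 makes up 51% of the stretching of the two forming and breaking bonds in the imaginary mode, and O6-C9 makes up 49% of the stretching of the two forming and breaking bonds in the imaginary mode.

Our goal for the new carbon-carbon bond is a C2-C4 distance of 1.52 Å at the product end of the path. The optimised structure has a C2-C4 distance of 2.08 Å at the transition state, and the forecast of 2.20 Å for C2-C4 is 0.12 Å longer than the calculated value and counts as a hit. On the oxygen side we begin from an O6-C9 distance of 1.43 Å at the reactant end of the path. The saddle geometry shows an O6-C9 distance of 1.72 Å at the transition state, and the forecast of 1.92 Å for O6-C9 is 0.20 Å longer than the calculated value.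

Next we look at the electrons. By bond order is meant the Wiberg bond order in the IAO basis, by charge the IAO charge, at B3LYP-D3(BJ)/def2-SVP. At the saddle point the two bonds in play are C2-C4 with a bond order of 0.40 at the transition state and O6-C9 with a bond order of 0.58. Around them stand C7-O6 with a bond order of 1.30, C9-C8 with a bond order of 1.32 and C2-C7 with a bond order of 1.44. The alkyne carbons are joined by C8-C4 with a bond order of 2.41. In the reactant the atoms of the breaking bond carry -0.35 e on O6 at the reactant end of the path and -0.05 e on C9. At the saddle point the same two atoms carry -0.37 e on O6 at the transition state and -0.11 e on C9. The atoms of the forming bond start with -0.28 e on C2 at the reactant end of the path and -0.21 e on C4. The saddle point has -0.28 e on C2 at the transition state and -0.17 e on C4.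

How far along the path are we? C2-C4 has covered 40% of the way to its product bond order, and O6-C9 has covered 37% of the way to its product bond order. On average the two forming and breaking bonds stand at 39% of their change in bond order, with a synchronicity of 0.96 at the transition state. The blind forecast that the transition state would be central does not hold: this is an early transition state.

That leaves the energies, and energies are given in electronic energy with zero-point energy at PBE0-D3(BJ)/def2-TZVP//B3LYP-D3(BJ)/def2-SVP in the gas phase, unless something else is named, and a barrier is counted from the minimum at the reactant end of the path. Over the whole step we get a reaction energy in electronic energy with zero-point energy between the minima at the two ends of the path at PBE0-D3(BJ)/def2-TZVP//B3LYP-D3(BJ)/def2-SVP in the gas phase that comes to -25.4 kcal/mol. For the climb the calculation gives a barrier of 20.8 kcal/mol in electronic energy with zero-point energy above the minimum at the reactant end of the path at PBE0-D3(BJ)/def2-TZVP//B3LYP-D3(BJ)/def2-SVP in the gas phase. The blind forecast of 28.0 kcal/mol for the barrier in electronic energy with zero-point energy above the minimum at the reactant end of the path at PBE0-D3(BJ)/def2-TZVP//B3LYP-D3(BJ)/def2-SVP in the gas phase lies 7.2 kcal/mol over the calculated value.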